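Which bonds have to change in `C[C@@H:8]1[CH:9]=[C:5](c2ccccc2)[CH2:2][O:3][C:6]1=O>>C/[CH:8]=[CH:9]/[C:5](c1ccccc1)=[CH2:2].O=[C:6]=[O:3]`, and how high is the barrier for that step?

Start with the bonds. Two bonds break: C8-C6 and C2-O3. Nothing new forms between atoms that stood apart, so the rest of the change lies in bond orders along the ring. C8-C9 rises to a double bond, C5-C2 rises to a double bond and O3-C6 rises to a double bond, while C9-C5 drops to a single bond.

Now walk round the reactant as drawn, a six-membered ring. C6 is the carbonyl carbon and keeps its double bond to the oxygen outside the ring. Next to it stands O3, the ring oxygen, and then C2, a methylene carbon. C5 bears the phenyl group and is double-bonded to C9, which bears one hydrogen. C8 bears the methyl group and one hydrogen, and it is joined to C6, which brings the walk back to its start. So the ring is a cyclic ester with one carbon-carbon double bond.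

With C8-C6 and C2-O3 broken, the ring comes apart into two fragments. One fragment is C6 with O3 and the carbonyl oxygen, each oxygen now double-bonded to C6: that is carbon dioxide, `O=C=O`. The other is the four-carbon chain C2, C5, C9, C8, which is the diene `[CH2:2]=[C:5](/[CH:9]=[CH:8]/C)c1ccccc1`. Its double bonds lie at C5-C2 and C8-C9, with C9-C5 single between them. The phenyl group stays on C5 and the methyl group stays on C8, and across C8-C9 the methyl group and C5 are drawn trans. C8 is the one stereocentre of the reactant as drawn; in the diene it is an alkene carbon and the stereocentre is gone.

Energies are electronic, at B3LYP-D3(BJ)/def2-SVP; the barrier is counted from the minimum at the reactant end of the path; each number in a solvent rests on single points at the gas-phase geometries and is set against the gas phase; 0.5 kcal/mol or less counts as about the same.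

For this step the calculation finds a barrier of 39.8 kcal/mol in the gas phase.

In acetonitrile the conductor-like model lowers the barrier by 1.1 kcal/mol and SMD lowers it by 0.7 kcal/mol.

In toluene the conductor-like model lowers the barrier by 0.6 kcal/mol and SMD lowers it by 0.2 kcal/mol: the second counts as about the same as in the gas phase.

Acetonitrile and toluene leave the barrier about where the other does, 0.5 kcal/mol apart, both in the conductor-like model.

Charges are IAO charges.

The labelled atoms are the ring atoms as drawn, C8, C9, C5, C2, O3 and C6, and at them C8-C6 and C2-O3 break, C8-C9, C5-C2 and O3-C6 rise to a double bond, and C9-C5 drops to a single bond.

The labelled atoms bear about as much charge, whatever its sign, at the transition state as at the reactant end of the path.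

Of every 100 steps computed alike whose labelled atoms bear about as much charge, signs aside, at the transition state, acetonitrile in the conductor-like model lowers the barrier in 51, leaves it about the same in 33 and raises it in 16: this step is one of the 51 with the lower barrier; in SMD acetonitrile lowers this step's barrier.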